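For the step `C[C:4](C)=[CH:8]O.C=[CH:2][NH2:7]>>C=[CH:2][C:4](C)(C)[C@@H:8](O)[NH2:7]`, what barrier does the calculation give, where does that barrier stand among the steps of its class, and what is to be allowed for on a next step? A carbon-carbon bond forms, a carbon-nitrogen bond forms, a carbon-nitrogen bond breaks and a carbon-carbon double bond becomes a single bond: this pattern the step shares with the other members of its class, steps that start from two molecules, all from a public data set, all recomputed alike. The sorting looks at the changing bonds and at which of them share an atom, at nothing beyond in the molecules; the members hold up to 10 non-hydrogen atoms. The bonds to be made are C4-C2 and C8-N7, the bond to be broken is N7-C2, and C4-C8 drops to a single bond. One reactant is an enol: C4 bears two methyl groups and stands in a double bond to C8, and C8 bears one hydrogen and a hydroxyl group. The other reactant is vinylamine: C2 bears one hydrogen, a double bond to a methylene end, and the amino nitrogen N7, which bears two hydrogens. The four reacting atoms C4, C2, N7 and C8 make up a ring of four atoms at the saddle point. New in the product are the quaternary centre at C4, which now bears the vinyl group through C2 beside its two methyl groups, and the stereocentre at C8, which now bears the amino group through N7 beside its hydroxyl group and its hydrogen. Geometries from B3LYP-D3(BJ)/def2-SVP; on them electronic energies in the gas phase, barriers from the separated molecules. -0.8 kcal/mol: by so much this step's barrier moves from M06-2X/def2-TZVP, 60.3 kcal/mol, to ωB97M-V/def2-TZVP, 59.5 kcal/mol. Its class, 217 steps computed alike, has a median of -0.9 kcal/mol for that change, with eight of ten from -2.0 kcal/mol to +0.2 kcal/mol: this step lies inside that span. Here the allowance outweighs the class's median move, -0.9 kcal/mol; the barrier at ωB97M-V/def2-TZVP of a next step computed alike is estimated by its barrier at M06-2X/def2-TZVP with the class's median added, give or take 1.1 kcal/mol: of the steps counted, eight of ten or more bear that out. Taken as it is, this step's barrier at M06-2X/def2-TZVP misses the one at ωB97M-V/def2-TZVP by 0.8 kcal/mol; once the median is added the distance is 0.1 kcal/mol (the sum: 59.4 kcal/mol): within the allowance. This step is one of the 217 steps counted.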